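In `FC(F)(F)c1ccc([N:3]=[N+:5]=[N-:1])cc1.CO[C:6]#[C:2]C>>CO[c:6]1[n:1][n:5][n:3](-c2ccc(C(F)(F)F)cc2)[c:2]1C`, which bonds have to be made and broken, and what does a calculation say of the barrier?

Two bonds have to be made, N3-C2 and N1-C6, and no bond is drawn as broken outright. The step drawn here, read from left to right, is a 1,3-dipolar cycloaddition of an azide to an alkyne. Start with the azide, `[N-:1]=[N+:5]=[N:3]c1ccc(C(F)(F)F)cc1`. Its three nitrogens run in a chain, N3, N5, N1, with a formal plus charge on N5 and a formal minus charge on N1. N3 is the end of the chain bonded to a benzene ring, and that ring carries a trifluoromethyl group in the para position. The partner, `C[C:2]#[C:6]OC`, is an alkyne whose triple bond joins C2 and C6. C2 bears a methyl group, and C6 bears the oxygen of a methoxy group. Each end of the azide chain has its own carbon to meet: N3 is joined to the methyl-bearing C2, and N1 to the methoxy-bearing C6. What is new in `CO[c:6]1[n:1][n:5][n:3](-c2ccc(C(F)(F)F)cc2)[c:2]1C` is a five-membered ring, closed by N3-C2 and N1-C6, which holds three nitrogens side by side and two carbons, and it is drawn with no formal charges. C2-C6, a triple bond in the alkyne, is now a ring bond, and N5-N1, a double bond in the azide, is a ring bond as well.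

Electronic energies in the gas phase, barriers from the complex of the two partners; both levels on geometries from B3LYP-D3(BJ)/def2-SVP. This step's barrier reads 22.3 kcal/mol at B3LYP/def2-SVP and 22.7 kcal/mol at B3LYP-D3(BJ)/def2-SVP, a move by +0.4 kcal/mol. Computed alike, 93 steps of its class show a median move of -1.0 kcal/mol; eight of ten are found in the span from -1.9 kcal/mol to +0.4 kcal/mol: this step lies at the upper edge of that span. The allowance is larger than the size of the class's median move, -1.0 kcal/mol, and carries more weight; the barrier at B3LYP-D3(BJ)/def2-SVP of a next step computed alike is estimated by its barrier at B3LYP/def2-SVP with the class's median added, give or take 1.4 kcal/mol: of the steps counted, eight of ten or more bear that out. With no median added, this step's two barriers, 22.3 kcal/mol and 22.7 kcal/mol, are 0.4 kcal/mol apart; adding the median gives 21.3 kcal/mol and leaves 1.4 kcal/mol: within the allowance; for this one step adding the median widens the miss. This step is itself among the 93 steps counted.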